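Which groups sit on or next to the reacting atoms of this step, `CC[C:4]#[N+:3][S-:1].C[C:5](C)=[CH:6]CC#N>>CC[C:4]1=[N:3][S:1][C:5](C)(C)[C@H:6]1CC#N`?

The step drawn here, read from left to right, is a 1,3-dipolar cycloaddition of a nitrile sulfide to an alkene.

The nitrile sulfide `CC[C:4]#[N+:3][S-:1]` is built around a chain of three atoms: C4, N3 and S1. C4 bears an ethyl group. N3 carries the formal positive charge, and S1, at the end of the chain, carries the formal negative charge and bears no substituent. The alkene `C[C:5](C)=[CH:6]CC#N` has its double bond between C5 and C6. C5 bears two methyl groups. C6 bears one hydrogen and a cyanomethyl group, so a methylene separates the cyano group from C6.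

Which atom of one molecule joins which atom of the other? Two bonds form. C4-C6 links the carbon end of the nitrile sulfide to the alkene carbon that bears the hydrogen and the cyanomethyl group. S1-C5 links the sulfur end to the alkene carbon that bears the two methyl groups.

What becomes of the multiple bonds already present? C4-N3 drops from a triple to a double bond. C6-C5 drops to a single bond.

What is new in the product? The product `CC[C:4]1=[N:3][S:1][C:5](C)(C)[C@H:6]1CC#N` holds a new ring of five atoms, with sulfur and nitrogen as neighbours and the formal charges gone. C4 keeps its ethyl group and carries the ring's double bond to N3. S1 is bonded to the carbon with the two methyl groups, and C6 is a stereocentre as drawn, bearing its hydrogen and the cyanomethyl group.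

Barriers from the separated molecules, in electronic energy, in the gas phase, on geometries optimised at B3LYP-D3(BJ)/def2-SVP.

This step's barrier reads 13.0 kcal/mol at M06-2X/def2-TZVP and 11.6 kcal/mol at ωB97M-V/def2-TZVP, a move by -1.4 kcal/mol.

In its class, 453 steps computed alike, the same change comes to -1.4 kcal/mol in the median and to between -2.0 kcal/mol and -0.9 kcal/mol in eight of ten: this step lies inside that span.

What to allow for on a next step of this class computed alike: 0.6 kcal/mol around the barrier at M06-2X/def2-TZVP with the class's median added, as in eight of ten or more of these steps.

For this step the sum is 11.6 kcal/mol and the barrier at ωB97M-V/def2-TZVP 11.6 kcal/mol: 0.0 kcal/mol apart, within the allowance.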